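How do this alkyne and this azide join up, you ask, and what does it cost? Let us begin with the drawing and the groups on the reacting atoms: `n1c(sc2cc(ccc21)OC)N(c1sc2cc(ccc2n1)F)C[C:5]#[CH:8].[N-:9]=[N+:6]=[N:4]c1ccc(OC)cc1>>[cH:8]1[n:4](-c2ccc(OC)cc2)[n:6][n:9][c:5]1CN(c1sc2c(n1)ccc(OC)c2)c1nc2ccc(cc2s1)F`. C8 is the terminal alkyne carbon and carries one hydrogen. Its neighbour C5 carries a methylene group. That methylene group is joined to an amine nitrogen bearing two benzothiazole rings, one with a fluorine and one with a methoxy group. In the azide, N4 carries the anisyl ring, N6 is the central nitrogen and N9 is the terminal one.

The drawing shows a cycloaddition of an azide to a terminal alkyne that gives the 1,4-triazole.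

Between the two drawings, C8-N4 forms and C5-N9 forms. The product carries a five-membered triazole ring.

What would one expect from these structures? The forecaster was given the structures, the changing bonds, the method and what was asked, but no number. The forecaster reasoned that the methylene group would insulate the alkyne from the amine nitrogen and the two rings. It reasoned that the barrier should be set mainly by the cost of bending the azide and the alkyne. The forecaster argued that dispersion attraction between the rings of two large, polarisable partners should lower that barrier. The forecaster expected C8-N4, at the unsubstituted terminal carbon, to be the shorter bond at the saddle point. It expected C5-N9 to lag because of the substituent on C5, and it reasoned that N9 could bond from further away. Both energies and geometries were obtained with a neural network potential named OrbMol v2. The potential aims to copy ωB97M-V/def2-TZVPD. A small network trained on similar steps at the potential's target DFT level corrected geometries and energies alike.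

Now the transition state. C8-N4 at the transition state, 2.09 Å, is shorter than C5-N9, 2.20 Å. On C8-N4: the blind guess of 2.12 Å for C8-N4 at the saddle point turned out 0.03 Å too long. The forecast of 2.24 Å for C5-N9 ended up 0.04 Å too long. For comparison, the calculation gives C8-N4 of length 1.35 Å at the path's end and a C5-N9 distance of 1.36 Å at the product end of the path.

Bond orders (Wiberg) and charges stem from GFN2-xTB. How far have the bonds changed at the saddle point? The two forming bonds show a C8-N4 bond order of 0.27 at the saddle point and a C5-N9 bond order of 0.26. Inside the two partners, the optimised structure shows a C8-C5 bond order of 2.57 and an N6-N9 bond order of 2.10.

Only now do we come to the energy. The zero is the separate molecules, with gas-phase electronic energy. For this step the calculation gives a barrier of 18.2 kcal/mol. The blind guess of 17.0 kcal/mol for the barrier ended up 1.2 kcal/mol too low. And where does the step finish? Between the two sides lies a -73.2 kcal/mol reaction energy between the separated, relaxed molecules of the two sides. The barrier rests on a single starting conformer.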